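I read the groups off the drawing: `CCOC(=O)C[C:3](C)([CH3:9])[N+:6](=[O:8])[O-:5]>>CCOC(=O)C[C:3](C)=[CH2:9].[N:6](=[O:8])[OH:5]`. C3 bears the nitro group through N6, two methyl groups, and a methylene that leads on to the ester group. C9 is one of those two methyl groups, and it holds H9. O5 and O8 are the two oxygens on N6.

As drawn, from left to right, this step is a five-centre loss of nitrous acid from a nitroalkane.

I commit to the bond changes. H9-C9 breaks. H9-O5 forms. C3-N6 breaks. C9-C3 rises to a double bond. The ester group stays as drawn, on the side of the alkene. N6 leaves with O5, O8 and H9 as nitrous acid.

The calculation located the saddle point and the minima on both sides at B3LYP-D3(BJ)/def2-SVP in the gas phase. Every other level I use is a single point on those geometries. My questions are plain. What does a change of level do to the barrier of this one saddle point? How high is that barrier at each level? What energy lies between the two sides?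

I fix my count now: unless something else is named, barriers are counted from the reactant at its lowest located minimum and given in electronic energy, in the gas phase, at B3LYP-D3(BJ)/def2-SVP.

I start with another basis set under the same functional, B3LYP-D3(BJ)/6-31G(d). In the calculation, from B3LYP-D3(BJ)/def2-SVP to B3LYP-D3(BJ)/6-31G(d)//B3LYP-D3(BJ)/def2-SVP the barrier, counted from the reactant at its lowest located minimum, rises by 1.4 kcal/mol; both barriers are in electronic energy in the gas phase. Then I change functional and basis set both, and take ωB97M-V/def2-TZVP. For this saddle point, from B3LYP-D3(BJ)/def2-SVP to ωB97M-V/def2-TZVP//B3LYP-D3(BJ)/def2-SVP the barrier, counted from the reactant at its lowest located minimum, rises by 2.5 kcal/mol; both barriers are in electronic energy in the gas phase.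

Now I want the barriers themselves, with the geometry's own level at the head and the same order behind it. Keeping the structures of the saddle point and of the minima on both sides as B3LYP-D3(BJ)/def2-SVP gave them, the barrier in electronic energy above the reactant at its lowest located minimum in the gas phase is 44.0 kcal/mol at B3LYP-D3(BJ)/def2-SVP, 45.4 kcal/mol at B3LYP-D3(BJ)/6-31G(d) and 46.5 kcal/mol at ωB97M-V/def2-TZVP.

One question is left, the energy between the two sides, and I take the levels in the same order. The step has a reaction energy that comes to 29.0 kcal/mol in electronic energy between the separate, relaxed molecules of the two sides at B3LYP-D3(BJ)/def2-SVP in the gas phase. Next I write down a reaction energy that comes to 28.7 kcal/mol in electronic energy between the separate, relaxed molecules of the two sides at B3LYP-D3(BJ)/6-31G(d)//B3LYP-D3(BJ)/def2-SVP in the gas phase. Last I write down a reaction energy that comes to 23.3 kcal/mol in electronic energy between the separate, relaxed molecules of the two sides at ωB97M-V/def2-TZVP//B3LYP-D3(BJ)/def2-SVP in the gas phase.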